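The bonds at stake in `C1CC([C:8](=[O+:5][O-:2])[CH:7]2CCC2)C1>>C1CC([C:8]([O:5][OH:2])=[C:7]2CCC2)C1` are two: H7-O2 has to form and H7-C7 has to break. As drawn, from left to right, this step is a 1,4-shift of a hydrogen from the syn alkyl group of a carbonyl oxide to its end oxygen. Working through the drawing for my own later use, start at C8, the carbonyl oxide carbon. It is double-bonded to O5, which carries the formal plus charge, and O5 is singly bonded to O2, which carries the formal minus charge. C8 has two carbon substituents, each built on a four-membered ring. One is a plain cyclobutyl group, attached through its ring methine carbon. The other ring contains C7 itself, so C7 is bonded directly to C8. Besides C8, C7 bears H7 and two ring methylene neighbours. In the product, C7-C8 rises to a double bond, which stands exocyclic to the ring of C7, and C7 bears no hydrogen. C8-O5 drops to a single bond, and O2 now bears the former H7, giving a hydroperoxide group on C8 and a neutral molecule with no formal charges. Electronic energies in the gas phase, barriers from the reactant at its lowest located minimum; both levels on geometries from B3LYP-D3(BJ)/def2-SVP. 16.8 kcal/mol at B3LYP/def2-SVP, 17.0 kcal/mol at B3LYP-D3(BJ)/def2-SVP: this step's barrier moves by +0.2 kcal/mol between the two. Among the 63 steps of its class computed alike the median move is +0.2 kcal/mol; between -0.4 kcal/mol and +1.9 kcal/mol lie eight of ten: this step lies inside that span. At +0.2 kcal/mol the class's median move adds little, so the allowance matters most; for a next step of this class computed alike, add the class's median to its barrier at B3LYP/def2-SVP and allow 1.7 kcal/mol either way for the barrier at B3LYP-D3(BJ)/def2-SVP: for eight of ten or more of the counted steps the allowance was enough. Taken as it is, this step's barrier at B3LYP/def2-SVP misses the one at B3LYP-D3(BJ)/def2-SVP by 0.2 kcal/mol; the class's median added gives a sum of 17.0 kcal/mol, 0.0 kcal/mol away: within the allowance. The 63 steps counted include this step.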